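I start with what is drawn. The 4-pyridyl reactant `C[C:8]1=[CH:5][C@@H:7](c2ccncc2)[O:3]1` is a four-membered ring of O3, C7, C5 and C8. C8 carries a methyl group and a double bond to C5. C7 carries O3 and the pyridyl ring. The 3-pyridyl reactant `C[C:8]1=[CH:5][C@@H:7](c2cccnc2)[O:3]1` differs in one place only: the position of the ring nitrogen. In the 4-pyridyl group that nitrogen stands para to the ring carbon bonded to C7. In the 3-pyridyl group it stands meta to that carbon. Now the bonds. O3-C7 breaks. C8-C5 drops to a single bond. C5-C7 and O3-C8 each rise to a double bond. The varied group therefore sits directly on an atom that loses a bond.

The forecaster reasoned that C7 would take on partial positive charge at the transition state. It concluded that the aryl group on C7 would govern the barrier. The forecaster thought the 4-pyridyl ring would withdraw electron density from C7 by direct conjugation and inductively. The 3-pyridyl ring should act mainly inductively. The forecaster expected the 3-pyridyl member to have the lower barrier, and it judged how wide the gap would be.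

For the energies, barriers are counted from the reactant at its lowest located minimum; unless something else is named they are given in electronic energy, in the gas phase, at ωB97M-V/def2-TZVP//B3LYP-D3(BJ)/def2-SVP. On the order of the two members, the blind forecast that the 3-pyridyl member would have the lower barrier holds: the barrier in electronic energy above the reactant at its lowest located minimum at ωB97M-V/def2-TZVP//B3LYP-D3(BJ)/def2-SVP in the gas phase for the 3-pyridyl member, 22.1 kcal/mol, is lower than that for the 4-pyridyl member, 23.8 kcal/mol. The blind forecast of 2.0 kcal/mol for the gap by which the 3-pyridyl member would lie below the other, both barriers taken in electronic energy above the reactant at its lowest located minimum at ωB97M-V/def2-TZVP//B3LYP-D3(BJ)/def2-SVP in the gas phase, came out 0.3 kcal/mol too large, which counts as a hit.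

I write down the effect of moving the nitrogen: the barrier in electronic energy above the reactant at its lowest located minimum at ωB97M-V/def2-TZVP//B3LYP-D3(BJ)/def2-SVP in the gas phase of the 3-pyridyl member lies 1.7 kcal/mol below that of the 4-pyridyl member.

Now the transition states. The bond to ask about sits on the carbon that carries the pyridyl ring. O3-C7 at the transition state of the 4-pyridyl member, 1.97 Å, and that bond at the transition state of the 3-pyridyl member, 1.97 Å, are about the same.

I note one convention: by bond order is meant the Wiberg bond order in the IAO basis, at B3LYP-D3(BJ)/def2-SVP. The transition state is central in both members.

Where does the step end? I look at the two enones, `CC(=O)/C=C/c1ccncc1` and `CC(=O)/C=C/c1cccnc1`. The reaction energy in electronic energy between the separate, relaxed molecules of the two sides at ωB97M-V/def2-TZVP//B3LYP-D3(BJ)/def2-SVP in the gas phase for the 4-pyridyl member, -25.9 kcal/mol, and that for the 3-pyridyl member, -26.4 kcal/mol, are about the same.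

One further pair of barriers remains. The barrier in electronic energy above the reactant at its lowest located minimum at B3LYP-D3(BJ)/def2-SVP in the gas phase for the 3-pyridyl member, 18.4 kcal/mol, is lower than that for the 4-pyridyl member, 19.9 kcal/mol.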